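The reactant is a formate ester whose single-bonded oxygen sits on an imine carbon, and that same carbon carries a cyano group and the imine nitrogen with its hydrogen: `[H]/[N:8]=[C:4](/[C:6]#[N:9])[O:2][CH:7]=O>>O=[CH:7][N+:9]#[C:6][C+:4]([NH-:8])[O-:2]`. In the drawn step the formyl group leaves the ester oxygen and lands on the nitrogen of the cyano group: O2-C7 breaks and C7-N9 forms.

In the order reactant end of the path, transition state, product end, the bonds that change have these Wiberg orders (IAO basis, at B3LYP-D3(BJ)/def2-SVP): C7-N9 0.00, 0.38, 0.98; O2-C7 1.01, 0.20, 0.02; N8-C4 1.91, 1.72, 1.60; C4-O2 0.95, 1.28, 1.46; C6-N9 2.86, 2.52, 2.42.

Both of these bonds end at the formyl carbon C7, and at the transition state O2-C7, which breaks, has gone through 82% of its change in bond order, the most among the bonds that form or break, and C7-N9, which forms, through 39%, the least. Over the bonds that form or break (C7-N9 and O2-C7), and not over those that only change their order, the synchronicity at the transition state comes to 0.64; at 1 all of them would have gone through the same share of their change in bond order.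

Atom by atom, the IAO charge, at B3LYP-D3(BJ)/def2-SVP, in e at the reactant end of the path, the transition state, the product end: C4 0.32, 0.35, 0.38; N8 -0.37, -0.50, -0.54; N9 -0.16, -0.24, -0.10; C7 0.40, 0.41, 0.34; O2 -0.33, -0.52, -0.48; C6 0.11, 0.22, 0.31.

O2 is the ester oxygen that links the imine carbon to the formyl group in the reactant, and it is drawn as an oxide in the product. The calculation finds that among the labelled atoms O2 has become more negative by 0.19 e on the way to the transition state, more than any other. C6 is the carbon of the cyano group, placed between the imine carbon and the nitrogen that receives the formyl group. In the computed charges the largest shift toward positive charge among the labelled atoms on the way to the transition state is C6's: 0.11 e.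

Reactant end of the path, transition state, product end: in that order, the sum of the Wiberg orders of the changing bonds that end at one atom: O2 (O2-C7 and C4-O2): 1.96, 1.48, 1.48, the transition state's neither the lowest nor the highest of the three by as much as 0.10.

For the transfer of the formyl group from the ester oxygen to the cyano nitrogen the computed path has a 54.9 kcal/mol barrier in electronic energy above the minimum at the reactant end of the path at ωB97M-V/def2-TZVP//B3LYP-D3(BJ)/def2-SVP in the gas phase.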